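The scheme on my desk is `COc1ccc([N:9]=[N+:5]=[N-:7])cc1.OC[C:8]#[CH:3]>>COc1ccc(-[n:9]2[n:5][n:7][c:8](CO)[cH:3]2)cc1`. I begin with what sits on the atoms that react. On the azide, N9 carries the benzene ring, and a methoxy group stands para to it on that ring. N9 is joined to N5, the middle nitrogen with the formal plus charge, and N5 is joined to N7, the free end of the chain with the formal minus charge. On the alkyne, C8 carries the hydroxymethyl group and C3 carries one hydrogen, and these two carbons share the triple bond. The hydroxyl oxygen sits one carbon away from C8, the methoxy oxygen sits on the benzene ring, and the drawing leaves both alone.

As drawn, from left to right, this step is a 1,3-dipolar cycloaddition of an azide to an alkyne.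

Two bonds form, N9-C3 and N7-C8. The drawing joins the nitrogen that holds the benzene ring to the carbon that holds the hydrogen, and the end nitrogen of the chain to the carbon that holds the hydroxymethyl group. N5 picks up no new partner. The product carries a new five-membered ring of three nitrogens and two carbons, with the benzene ring on one nitrogen and the hydroxymethyl group on one carbon.

All of that comes from the drawing alone. The path has to come from the calculation. For that path, here the level is B3LYP-D3(BJ)/def2-SVP in the gas phase, energies are told in electronic energy and a barrier is measured from the complex of the two partners, save where something else is named. Throughout, by bond order is meant the Wiberg bond order in the IAO basis.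

The two distances to keep an eye on are N9-C3 and N7-C8. Once 4% of the stretch of the path in which the bonds change lies behind, the electronic energy at B3LYP-D3(BJ)/def2-SVP in the gas phase has come to 15.7 kcal/mol above the complex of the two partners; N9-C3 measures 2.43 Å (bond order 0.08), N7-C8 measures 2.52 Å (0.08).

Where along the path does the transition state lie? 30% of the stretch of the path in which the bonds change lies before the transition state. At the transition state the two forming bonds stand, on average, at 22% of their change in bond order; under 40% counts as early and over 60% as late, so it is early; the per cent of the stretch measures something else, the place on the way.

How high is that transition state? The calculation gives a 21.6 kcal/mol barrier at B3LYP-D3(BJ)/def2-SVP in the gas phase, in electronic energy, above the complex of the two partners, with a 24.1 kcal/mol barrier at ωB97M-V/def2-TZVP//B3LYP-D3(BJ)/def2-SVP in the gas phase, in electronic energy, above the complex of the two partners right beside it. The path runs in one stage.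

Look again at N9-C3 and N7-C8. Once 73% of the stretch of the path in which the bonds change lies behind, the electronic energy at B3LYP-D3(BJ)/def2-SVP in the gas phase has come to 13.3 kcal/mol below the complex of the two partners; N9-C3 measures 1.76 Å (bond order 0.85), N7-C8 measures 1.63 Å (0.95).

From the point at 73% of that stretch the energy has 50.9 kcal/mol yet to fall to the minimum at the product end of the path. The step as computed carries a -64.2 kcal/mol reaction energy at B3LYP-D3(BJ)/def2-SVP in the gas phase, in electronic energy, between the minima at the two ends of the path.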